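`CO[C:1]1=[CH:6][CH:2]=[CH:9][C@@H:4]1[SiH3:3]>>CO[C:1]1([SiH3:3])[CH:6]=[CH:2][CH:9]=[CH:4]1`

`Brc1ccc([C:1]2=[CH:6][CH:2]=[CH:9][C@@H:4]2[SiH3:3])cc1>>Brc1ccc([C:1]2([SiH3:3])[CH:4]=[CH:9][CH:2]=[CH:6]2)cc1`

Taken from left to right as drawn, the one reaction is a [1,5]-sigmatropic shift of a silyl group around a cyclopentadiene ring and so is the other.

The methoxy member and the 4-bromophenyl member are built on the same frame: a five-membered carbon ring that carries a silyl group. The ring atoms run C1, C6, C2, C9, C4 and back to C1, and one account of the bonds serves both members. On the left-hand side of each reaction stands the ring with Si3 on C4, and C4 also carries a hydrogen. On the right-hand side stands the ring with Si3 on C1, and C4 keeps its hydrogen. The right-hand side has the new bond Si3-C1, and Si3-C4 is gone. C1-C6 drops to a single bond and so does C2-C9. C4-C9 rises to a double bond and so does C6-C2.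

The one group that is changed stands on C1: a methoxy group, joined through its oxygen, in the methoxy member, and a 4-bromophenyl group, joined through a ring carbon, in the 4-bromophenyl member. On the left-hand side it sits on C1, an atom whose bonds change and the neighbour of C4. On the right-hand side it shares C1 with Si3.

For both members the reaction energy is taken between the reactant and the product, each at its lowest located minimum, right-hand side less left-hand side; which member has the lower, that is the more negative, reaction energy is said only for differences above 1.0 kcal/mol; the reaction energies compared are electronic ones, from the single level B3LYP-D3(BJ)/def2-SVP; the structures of reactants and products were optimised once, in the gas phase, and both media use them.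

The reaction energies in the gas phase are 14.8 kcal/mol (the methoxy member) and 7.7 kcal/mol (the 4-bromophenyl member); the difference comes to 7.1 kcal/mol, and the lower value belongs to the 4-bromophenyl member.

The methoxy member's reaction energy in a conductor-like polarizable continuum model of acetonitrile amounts to 14.8 kcal/mol, the 4-bromophenyl member's to 8.0 kcal/mol; the two differ by 6.8 kcal/mol, with the 4-bromophenyl member the lower.

The difference, the 4-bromophenyl member's reaction energy less the methoxy member's, is itself a reaction energy: that of a formal exchange, the 4-bromophenyl member's reaction run forwards and the methoxy member's run backwards.

Between the gas phase and the conductor-like model of acetonitrile the shifts in reaction energy are 0.0 kcal/mol for the methoxy member, +0.3 kcal/mol for the 4-bromophenyl member; the difference reads -7.1 kcal/mol in the gas phase and -6.8 kcal/mol in the conductor-like model of acetonitrile and so changes by 0.3 kcal/mol.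

For this class the count runs over 127 pairs, which draw on 106 reactions: 0.4 kcal/mol is the median size of a difference's change, 0.2 kcal/mol that of a reaction energy's shift; in eight pairs out of ten the change is 0.6 kcal/mol or less; a lower member can be named in the gas phase in 108 pairs: in the conductor-like model of acetonitrile the same member is lower in 104, the other in none, and the call is too close in 4; this pair was itself counted.

Given a further pair from this class, estimate the difference in the conductor-like model of acetonitrile by the one in the gas phase; eight times out of ten the two lie within 0.6 kcal/mol; in 104 of the 108 ranked pairs the lower member stays the same; for a single reaction energy the median shift, 0.2 kcal/mol, is not above the 0.4 kcal/mol by which a difference changes; the counts compare one setting with the other and give no verdict on the continuum model.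

This pair: a change of 0.3 kcal/mol in the difference, within the 0.6 kcal/mol that covers eight pairs in ten; in the gas phase as in the conductor-like model of acetonitrile, the lower reaction energy belongs to the 4-bromophenyl member.

How often such an estimate holds was counted on some computed cases of the class; for further cases it may hold less often.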